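`Br[C:4]#[N+:5][O-:3].O=C/[CH:8]=[CH:7]/c1ccco1>>O=C[C@@H:8]1[O:3][N:5]=[C:4](Br)[C@H:7]1c1ccco1`

`CC[C:4]#[N+:5][O-:3].O=C/[CH:8]=[CH:7]/c1ccco1>>CC[C:4]1=[N:5][O:3][C@@H:8](C=O)[C@@H:7]1c1ccco1`

Each of the two reactions drawn here, read from left to right, is a 1,3-dipolar cycloaddition of a nitrile oxide to an alkene.

One group is all that changes between the two structures: the group on C4, a bromine atom in the bromo member and an ethyl group in the ethyl member. Each member starts from a nitrile oxide, a chain of C4, N5 and O3, with a formal plus charge on N5 and a formal minus charge on O3. The partner is one molecule in both: an aldehyde whose carbon-carbon double bond, C7-C8, has the aldehyde group on C8 and a furan ring on C7. In both reactions two bonds form, C4-C7 and O3-C8. C7-C8 drops to a single bond, and C4-N5 goes from triple to double. The changed group sits right on C4, an atom that gains a bond, and it stays on that atom in the product. Each product is an isoxazoline, a five-membered ring with oxygen and nitrogen side by side. The ring runs O3, N5, C4, C7, C8. C7 keeps the furan ring and C8 the aldehyde group.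

Either member's barrier starts from the separated molecules; the geometries come from B3LYP-D3(BJ)/def2-SVP for both kinds of energy, the harmonic frequencies from the same level; gaps of 1.0 kcal/mol or less are left uncalled; the barriers are given at B3LYP-D3(BJ)/def2-SVP, in the gas phase, all of them; 298.15 K and 1 atm, ideal gas, are the conditions of the free energies; from two separated molecules a barrier in free energy also counts the free motion that is lost when the two move as one at the saddle point, which the electronic energy leaves out.

For the bromo member the barrier in electronic energy is 5.8 kcal/mol, for the ethyl member it is 8.3 kcal/mol; the bromo member's is the lower by 2.5 kcal/mol.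

The bromo member comes to a barrier of 18.6 kcal/mol in free energy, the ethyl member to one of 22.5 kcal/mol; the bromo member's is the lower by 3.9 kcal/mol.

From electronic energy to free energy the bromo member's barrier moves by +12.8 kcal/mol and the ethyl member's by +14.2 kcal/mol: the gap (the ethyl member's barrier less the bromo member's) goes from +2.5 kcal/mol to +3.9 kcal/mol and so moves by 1.4 kcal/mol.

For the 781 pairs counted in this class, which 884 reactions make up, a gap moves by 0.4 kcal/mol in the median where a barrier moves by 13.0 kcal/mol (sizes alone), and by 0.8 kcal/mol or less in eight pairs of ten; the order that is called in electronic energy, in 445 pairs, stands in free energy in 367, is turned round in none and is too close to call in 78; the count takes in this pair too.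

As for a further pair of this class, the estimate of the gap in free energy is the gap in electronic energy, to within 0.8 kcal/mol in eight cases of ten; a single barrier is another matter: its median move, 13.0 kcal/mol, is at least twice the gap's, 0.4 kcal/mol; what is counted is what the change of the kind of energy does to a pair's gap, not the error of the harmonic treatment.

This pair's own move of the gap, 1.4 kcal/mol, lies beyond the 0.8 kcal/mol that covers eight cases of ten; and the order stands: the lower barrier is the bromo member's in electronic energy and in free energy.

How often such an estimate holds was counted on some computed cases of the class; for further cases it may hold less often.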